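Question: for the fragmentation `[H]/N=[C:3](/[C:9]#[CH:7])[C:1](C)(O)[OH:5]>>C[C:1](O)=[O:5].N=[C:3]=[C:9]=[CH2:7]`, what would one foresee from the structures alone for the barrier, for the two bonds to H5 at the saddle point and for the position of the transition state, and what does the calculation give?

The forecaster thought of a retro-ene type fragmentation on seeing the structures. It pictured the reacting atoms H5, O5, C1, C3, C9 and C7 closed into a ring of six, with the electron pairs expected to shift around that ring. The drawn structures say what has to happen. In the reactant `[H]/N=[C:3](/[C:9]#[CH:7])[C:1](C)(O)[OH:5]`, C1 carries a methyl group and two hydroxyl groups and is joined to the imine carbon C3. C3 carries the ethynyl group made of C9 and C7. The bond C1-C3 breaks and O5-H5 breaks, while C7-H5 forms. The fragments are `CC(=O)O` and `C=C=C=N`.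

The forecaster reasoned that a carbon bearing two hydroxyl groups would be eager to expel a substituent and become a carbonyl carbon. It thought that this push should ease the cleavage of the carbon-carbon bond and should take something off the barrier of a plain fragmentation of this type. The forecaster argued that the imine nitrogen would steady the negative charge expected on the departing three-carbon fragment. Against this, the forecaster judged the terminal alkyne carbon to be a poor taker of a proton, which it thought would add to the barrier. It expected the cumulene product to be costly, so that the step should release no great amount of energy. From these two opposing effects the forecaster inferred its value for the barrier. For the hydrogen, it expected a clearly stretched bond to oxygen and a still long bond to carbon, with the hydrogen guessed to sit somewhat closer to oxygen. Overall, the forecaster concluded that the transition state would be central.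

Now the calculation, beginning with the geometry. The bond that releases the hydrogen starts with O5-H5 at 0.97 Å at the reactant end of the path, and the optimised saddle point has O5-H5 at 1.17 Å at the transition state. The forecast of 1.18 Å for O5-H5 is 0.01 Å longer than the calculated value and counts as a hit. The new bond to carbon appears there as C7-H5 at 1.42 Å, on its way to C7-H5 at 1.10 Å at the product end of the path. On this distance, the blind forecast of 1.42 Å for C7-H5 at the transition state is exactly the calculated value and counts as a hit. The carbon-carbon bond goes from C1-C3 at 1.56 Å at the reactant end of the path to C1-C3 at 2.06 Å at the transition state.

How high is the saddle point? For the energies, the level is ωB97M-V/def2-TZVP//B3LYP-D3(BJ)/def2-SVP in the gas phase and the energies are given in electronic energy, unless something else is named; a barrier is counted from the minimum at the reactant end of the path. On the geometry's own method the climb comes out as a barrier of 33.6 kcal/mol in electronic energy above the minimum at the reactant end of the path at B3LYP-D3(BJ)/def2-SVP in the gas phase. A second functional yields a barrier of 43.0 kcal/mol in electronic energy above the minimum at the reactant end of the path at M06-2X/def2-TZVP//B3LYP-D3(BJ)/def2-SVP in the gas phase. The reference value is a barrier of 44.0 kcal/mol in electronic energy above the minimum at the reactant end of the path at ωB97M-V/def2-TZVP//B3LYP-D3(BJ)/def2-SVP in the gas phase. As to the height, the blind forecast of 36.0 kcal/mol for the barrier in electronic energy above the minimum at the reactant end of the path at ωB97M-V/def2-TZVP//B3LYP-D3(BJ)/def2-SVP in the gas phase lies 8.0 kcal/mol under the calculated value. The two ends of the path are linked by a reaction energy in electronic energy between the minima at the two ends of the path at ωB97M-V/def2-TZVP//B3LYP-D3(BJ)/def2-SVP in the gas phase that comes to -1.7 kcal/mol.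

How far have the bonds come at the saddle point? A word on definitions: bond orders are Wiberg bond orders in the IAO basis and charges are IAO charges, at B3LYP-D3(BJ)/def2-SVP. For the hydrogen transfer, O5-H5 stands at 42% of its change in bond order at the transition state, and C7-H5 stands at 39% of its change in bond order. For the cleavage, C1-C3 stands at 56% of its change in bond order. Across these bonds, the three forming and breaking bonds have made 46% of their change in bond order on average. The analysis also assigns a synchronicity of 0.89 at the transition state, and the path runs in one stage. Regarding the place of the saddle point along the path, the blind forecast that the transition state would be central holds: the transition state is central.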